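Two bonds to make in `COC(=O)[C:2](S(C)(=O)=O)=[N+:5]=[N-:6].FC(F)(F)[C:9]#[CH:4]>>COC(=O)[C@@:2]1(S(C)(=O)=O)[N:5]=[N:6][C:9](C(F)(F)F)=[CH:4]1`: C2-C4 and N6-C9. C4-C9 is drawn as a triple bond on the left and as a double bond on the right. As drawn, from left to right, this step is a 1,3-dipolar cycloaddition of a diazo compound to an alkyne.

Reading the labels: C2 carries the ester group, the methanesulfonyl group and the two diazo nitrogens, C4 is the alkyne carbon bearing hydrogen, and C9 carries the trifluoromethyl group. The drawn product is a five-membered ring of C2, N5, N6, C9 and C4, with a double bond between N5 and N6 and another between C4 and C9. C2 is now a ring carbon with four single bonds.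

The saddle point has the ester carbonyl group s-trans to the reacting C2-N5 double bond. It and the minima on both sides were optimised at B3LYP-D3(BJ)/def2-SVP, and every other level below is a single point on those geometries. Open questions: how high is the barrier at the geometry's own level, how far does that number differ from level to level, and what reaction energy goes with each?

The level is B3LYP-D3(BJ)/def2-SVP in the gas phase, the energies are given in electronic energy and a barrier is counted from the separated molecules, unless something else is named. For the geometry's own level, the calculation gives a 13.4 kcal/mol barrier in electronic energy above the separated molecules at B3LYP-D3(BJ)/def2-SVP in the gas phase. The step as a whole comes to a reaction energy of -53.3 kcal/mol in electronic energy between the separate, relaxed molecules of the two sides at B3LYP-D3(BJ)/def2-SVP in the gas phase.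

Now the single points, starting with B3LYP/6-31G(d). Here the saddle point lies at a 20.3 kcal/mol barrier in electronic energy above the separated molecules at B3LYP/6-31G(d)//B3LYP-D3(BJ)/def2-SVP in the gas phase. With B3LYP-D3(BJ)/def2-SVP as the reference, B3LYP/6-31G(d)//B3LYP-D3(BJ)/def2-SVP gives a barrier, counted from the separated molecules, that is 6.9 kcal/mol higher, in electronic energy in the gas phase. The step as a whole comes to a reaction energy of -45.9 kcal/mol in electronic energy between the separate, relaxed molecules of the two sides at B3LYP/6-31G(d)//B3LYP-D3(BJ)/def2-SVP in the gas phase.

The next two levels carry one functional name and two basis sets. Take M06-2X/6-311+G(d,p) to begin with, which yields a 17.5 kcal/mol barrier in electronic energy above the separated molecules at M06-2X/6-311+G(d,p)//B3LYP-D3(BJ)/def2-SVP in the gas phase. With B3LYP-D3(BJ)/def2-SVP as the reference, M06-2X/6-311+G(d,p)//B3LYP-D3(BJ)/def2-SVP gives a barrier, counted from the separated molecules, that is 4.1 kcal/mol higher, in electronic energy in the gas phase. Its number for the whole step is a reaction energy of -50.2 kcal/mol in electronic energy between the separate, relaxed molecules of the two sides at M06-2X/6-311+G(d,p)//B3LYP-D3(BJ)/def2-SVP in the gas phase.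

Then M06-2X/def2-TZVP, with a 20.6 kcal/mol barrier in electronic energy above the separated molecules at M06-2X/def2-TZVP//B3LYP-D3(BJ)/def2-SVP in the gas phase. With B3LYP-D3(BJ)/def2-SVP as the reference, M06-2X/def2-TZVP//B3LYP-D3(BJ)/def2-SVP gives a barrier, counted from the separated molecules, that is 7.2 kcal/mol higher, in electronic energy in the gas phase. For the whole step there is a reaction energy of -45.5 kcal/mol in electronic energy between the separate, relaxed molecules of the two sides at M06-2X/def2-TZVP//B3LYP-D3(BJ)/def2-SVP in the gas phase.

The remaining two levels share the basis set of the one just done, each with a functional of its own. Single points at ωB97M-V/def2-TZVP come to an 18.6 kcal/mol barrier in electronic energy above the separated molecules at ωB97M-V/def2-TZVP//B3LYP-D3(BJ)/def2-SVP in the gas phase. With B3LYP-D3(BJ)/def2-SVP as the reference, ωB97M-V/def2-TZVP//B3LYP-D3(BJ)/def2-SVP gives a barrier, counted from the separated molecules, that is 5.2 kcal/mol higher, in electronic energy in the gas phase. Across the whole step, this one has a reaction energy of -50.3 kcal/mol in electronic energy between the separate, relaxed molecules of the two sides at ωB97M-V/def2-TZVP//B3LYP-D3(BJ)/def2-SVP in the gas phase.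

Finally ωB97X-D/def2-TZVP, with a 21.2 kcal/mol barrier in electronic energy above the separated molecules at ωB97X-D/def2-TZVP//B3LYP-D3(BJ)/def2-SVP in the gas phase. With B3LYP-D3(BJ)/def2-SVP as the reference, ωB97X-D/def2-TZVP//B3LYP-D3(BJ)/def2-SVP gives a barrier, counted from the separated molecules, that is 7.8 kcal/mol higher, in electronic energy in the gas phase. Its whole-step entry is a reaction energy of -47.9 kcal/mol in electronic energy between the separate, relaxed molecules of the two sides at ωB97X-D/def2-TZVP//B3LYP-D3(BJ)/def2-SVP in the gas phase.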